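`[H]/N=[CH:6]\[CH:9]=O.C/[CH:8]=[CH:2]\N`

Among C2, C6, C8 and C9, which bonds have to be made and which have to be broken in `[H]/N=[CH:6]\[CH:9]=O.C/[CH:8]=[CH:2]\N>>[H]/N=[CH:6]\[CH:8](C)[CH:2](N)[CH:9]=O`?

A class means here the same pattern of bonds that form, break or change their order, between the same elements; its members are steps of two public data sets, computed anew.

C2-C9 forms and C8-C6 forms, C9-C6 breaks, and C2-C8 drops to a single bond. That makes two bonds that form and one that breaks, all of them between carbons, and the fourth bond stays in place between the same two atoms with its double bond gone.

What are the two molecules that meet here? One of them, `[H]/N=[CH:6]\[CH:9]=O`, is a chain of two carbons held by C9-C6. C6 carries an imine nitrogen, which bears a hydrogen of its own, and C9 carries an aldehyde oxygen. The other, `C/[CH:8]=[CH:2]\N`, is an alkene with its double bond at C2-C8. A methyl group sits on C8 and an amino group sits on C2.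

What else stands on the reacting carbons? Each of the four bears one hydrogen in the reactants, and each still bears one in the product. The methyl group, the amino group, the imine nitrogen and the aldehyde oxygen all stay on the carbons that carried them.

What do the reacting atoms form at the saddle point? C2, C8, C6 and C9 form a ring of four atoms there.

What is new in the product, `[H]/N=[CH:6]\[CH:8](C)[CH:2](N)[CH:9]=O`? It is an open chain. C8 now bears the methyl group and C6, and C2 now bears the amino group and C9.

Barriers from the separated molecules, in electronic energy, in the gas phase, on geometries optimised at B3LYP-D3(BJ)/def2-SVP.

61.0 kcal/mol at M06-2X/def2-TZVP, 61.9 kcal/mol at ωB97M-V/def2-TZVP: this step's barrier moves by +0.9 kcal/mol between the two.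

Over 189 steps of the class, computed alike, that change has a median of +0.1 kcal/mol; its middle eight tenths run from -1.0 kcal/mol to +1.5 kcal/mol: this step lies inside that span.

The class's median move, +0.1 kcal/mol, is small: what counts on a next step of this class computed alike is the allowance: the barrier at M06-2X/def2-TZVP with the median added came within 1.4 kcal/mol of the barrier at ωB97M-V/def2-TZVP in eight of ten or more of these steps.

For this step too the sum came within the allowance: 61.1 kcal/mol, 0.8 kcal/mol from its barrier at ωB97M-V/def2-TZVP; without the median added the miss is 0.9 kcal/mol; this step is one of the 189 steps counted.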